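What can be trusted before any calculation? Only the drawings, so start there. One molecule is `[CH:3]#[N+:9][NH-:1]`: C3 carries a single hydrogen, N1 carries a single hydrogen and a formal negative charge, and N9 stands between them with a formal positive charge. No other group sits on either end. The other molecule is `CC(=O)N(C)C[C:8]#[CH:6]`, an alkyne with two different ends: C6 bears hydrogen alone, whereas C8 bears a methylene group that leads on to the amide nitrogen, with its methyl and acetyl groups.

Which atoms have to meet? Two ends on each molecule allow two pairings. In `[CH:3]#[N+:9][NH-:1].CC(=O)N(C)C[C:8]#[CH:6]>>CC(=O)N(C)C[c:8]1[nH:1][n:9][cH:3][cH:6]1`, C3-C6 forms and N1-C8 forms. The carbon with the substituent ends up on nitrogen, and this route goes by the name substituted carbon at nitrogen; its product is `CC(=O)N(C)Cc1ccn[nH]1`, with the side chain on the ring carbon next to the ring nitrogen that bears hydrogen. In `[CH:3]#[N+:9][NH-:1].CC(=O)N(C)C[C:8]#[CH:6]>>CC(=O)N(C)C[c:8]1[cH:3][n:9][nH:1][cH:6]1`, C3-C8 forms and N1-C6 forms. The carbon with the substituent now ends up on carbon, and this route is called substituted carbon at carbon; its product is `CC(=O)N(C)C[c:8]1[cH:3][n:9][nH:1][cH:6]1`, with the side chain on the ring carbon that lies between C3 and C6. Both products hold a five-membered ring of three carbons and two nitrogens.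

What could be said at this stage, with nothing computed? From the structures the forecaster reasoned that the dipole would be nucleophilic at carbon, with the largest lobe of its highest occupied orbital on C3. The forecaster thought that the alkyne would be nearly unpolarized, with the larger lobe of its lowest unoccupied orbital on C6. The forecaster assumed that C6 would also be the more open end. Both considerations should bring C3 to C6 and put N1 onto C8. The forecaster judged that the substituted carbon at nitrogen path would have the lower barrier.

For the test, the level is ωB97M-V/def2-TZVP//B3LYP-D3(BJ)/def2-SVP in the gas phase, the energies are given in electronic energy and a barrier is counted from the separated molecules, unless something else is named. Concerning the barrier of each route, the blind forecast that the substituted carbon at nitrogen path would have the lower barrier does not hold: the barrier in electronic energy above the separated molecules at ωB97M-V/def2-TZVP//B3LYP-D3(BJ)/def2-SVP in the gas phase on the substituted carbon at carbon path, 8.1 kcal/mol, and that on the substituted carbon at nitrogen path, 7.6 kcal/mol, are about the same.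

What do the two transition states look like, then? On each route the reacting atoms form a ring of five atoms. Before any bond is judged, the terms have to be fixed: the bond orders are of Wiberg's kind, in the IAO basis and the charges are IAO charges, at B3LYP-D3(BJ)/def2-SVP.

Take the pairing of C3 with C6, where the optimised structure has lengths of 2.31 Å for C3-C6 and 2.44 Å for N1-C8 at the transition state of the substituted carbon at nitrogen path. Is one of the two bonds running on alone? At the transition state of the substituted carbon at nitrogen path, C3-C6 and N1-C8 are about equally far along. Now the pairing of C3 with C8, where the saddle point has lengths of 2.34 Å for C3-C8 and 2.39 Å for N1-C6 at the transition state of the substituted carbon at carbon path. Here too the question is one of balance. At the transition state of the substituted carbon at carbon path, C3-C8 and N1-C6 are about equally far along. And where on the way from the separated molecules do these structures sit? The transition state is early in both paths.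

Could the atoms themselves tell the two routes apart? N1 receives a carbon on both routes, and the charge on N1 at the transition state of the substituted carbon at carbon path, -0.34 e, is more positive than that at the transition state of the substituted carbon at nitrogen path, -0.37 e. The alkyne carbons deserve the same look. The calculation has a charge of -0.07 e on C8 at the transition state of the substituted carbon at carbon path, beside a charge of -0.03 e on C8 at the transition state of the substituted carbon at nitrogen path. For the terminal carbon there is a charge of -0.22 e on C6 at the transition state of the substituted carbon at carbon path, beside a charge of -0.25 e on C6 at the transition state of the substituted carbon at nitrogen path.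

How much energy separates the two routes, then? The barrier in electronic energy above the separated molecules at ωB97M-V/def2-TZVP//B3LYP-D3(BJ)/def2-SVP in the gas phase of the substituted carbon at nitrogen path and that of the substituted carbon at carbon path lie 0.5 kcal/mol apart, which counts as about the same. Can that gap carry a ranking? The substituted carbon at nitrogen path and the substituted carbon at carbon path lie too close to name a winner.

What of the products themselves? The reaction energy in electronic energy between the separate, relaxed molecules of the two sides at ωB97M-V/def2-TZVP//B3LYP-D3(BJ)/def2-SVP in the gas phase on the substituted carbon at nitrogen path, -116.6 kcal/mol, is lower than that on the substituted carbon at carbon path, -113.2 kcal/mol. One more question: what do the barriers look like at the level of the geometries? The barrier in electronic energy above the separated molecules at B3LYP-D3(BJ)/def2-SVP in the gas phase on the substituted carbon at carbon path, 5.3 kcal/mol, and that on the substituted carbon at nitrogen path, 4.7 kcal/mol, are about the same.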